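`[RhH2+:4]<-1<-2(<-[P:3](C(C)C)(CC[P:1]1(C(C)C)C(C)C)C(C)C)(<-[CH:6](CSc1sc(nn1)NC(Nc1c(C(F)(F)F)cc(Br)cc1)=S)=[CH2:2]2)<-[OH]C`

Next to the metal sit a hydride, a second hydride named H4, and the alkene C6-C2, held side-on: `[RhH2+:4]<-1<-2(<-[P:3](C(C)C)(CC[P:1]1(C(C)C)C(C)C)C(C)C)(<-[CH:6](CSc1sc(nn1)NC(Nc1c(C(F)(F)F)cc(Br)cc1)=S)=[CH2:2]2)<-[OH]C>>[RhH+:4]<-1(<-[OH]C)([C@H:6](CSc2nnc(s2)NC(=S)Nc2ccc(cc2C(F)(F)F)Br)[CH3:2])<-[P:3](CC[P:1]1(C(C)C)C(C)C)(C(C)C)C(C)C`. In the starting complex Rh4 bears bis(diisopropylphosphino)ethane and methanol. From C6 a methylene runs through sulfur to a thiadiazole ring, then on to a thiourea and an aryl ring carrying trifluoromethyl and bromine. At the start the alkene is already lined up with the bond from Rh4 to H4. The step is a hydride shift from a cationic rhodium dihydride to the end carbon of a bound alkene. The whole is a cation with one charge, computed without a counterion. Behind both geometries and energies stands a neural network potential named OrbMol v2.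

The forecaster saw the structures, the kind of step and a remark on the starting form, and no number. It reasoned that an electron-poor cationic metal holding a pair of hydrides kept the alkene tightly held and polarized, and that the alignment left H4 only a short slide onto C2 while C6 stayed on Rh4 as an alkyl carbon. It took such shifts on cationic late metals to be easy, with the hydrogen's nondirectional orbital keeping the barrier small. It allowed a little extra for a secondary alkyl crowded by the isopropyl groups and for the electron-withdrawing thioether methylene, which weakened the alkene's donation. It judged the trade of a metal-hydrogen bond and a pi bond for a carbon-hydrogen bond and a metal-carbon bond to be favorable, with the cost of the open site in the product partly repaid by an agostic contact from the new methyl group, or by sulfur or ring nitrogen if the chain folded back. It placed the saddle point fairly early, with Rh4-H4 clearly stretched and H4 still mainly on Rh4.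

Time to hold all that against the calculation. Only this one step of the cycle was calculated. Forms with the ligands rearranged were not computed. OrbMol v2 aims to copy ωB97M-V/def2-TZVPD, and a small network trained at this level on like steps corrected its electronic energies. Zero-point energy is left out of the electronic energies, and a hydrogen moves in this step. Gas-phase electronic energy is meant, measured from the starting minimum. This step has a barrier that comes to 3.0 kcal/mol and a return barrier of 6.7 kcal/mol. A single starting conformer lies behind the barrier. In one direction, forward or back, the barrier lies near the method's error. The guess of 7.0 kcal/mol for the barrier ended up 4.0 kcal/mol too high. Counted from the start, the final form is 3.7 kcal/mol lower. The guess for end minus start, -7.0 kcal/mol, turned out 3.3 kcal/mol too low.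

On to the bonds, starting with the travelling hydrogen. Rh4-H4 runs from 1.57 Å in the starting form to 1.61 Å at the top of the barrier and to 1.88 Å in the final form. The guess for Rh4-H4 in the transition state, 1.66 Å, proved 0.05 Å too long. No length is given for C2-H4 in the transition state, where the method is less sure. The angle Rh4-H4-C2 reads about 85° at the top of the barrier, against 73° in the starting form and 97° in the final form. Next comes the carbon end of the old alkene. In the starting form Rh4-C2 is 2.25 Å, at the top of the barrier 2.23 Å, in the final form 2.33 Å. C6-C2 measures 1.42 Å at the top of the barrier, against 1.38 Å in the starting form and 1.50 Å in the final form. The other alkene carbon stays on the metal, and in the drawing of the end C6 is an alkyl carbon on Rh4 and C2 a methyl group. At the top of the barrier Rh4-C6 is 2.14 Å, in the final form 2.05 Å. For the chelate, the phosphorus atoms part ways. Rh4-P1 is 2.41 Å in the starting form, 2.36 Å at the top of the barrier and 2.25 Å in the final form. Rh4-P3 passes from 2.28 Å through 2.32 Å at the top of the barrier to 2.38 Å. The other hydride and the methanol stay on Rh4 throughout. C2-H4 forms, and Rh4-H4 and Rh4-C2 pass into an agostic contact. In the final form C2-H4 comes to 1.18 Å. The drawing omits it, but at the end H4 and C2 are still held by Rh4, an agostic contact.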